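What happens, bond by bond, when these two molecules react: `C1CC1[C:3]#[N+:2][O-:9].C1CC1[C:5]#[CH:4]>>C1CC1[c:3]1[n:2][o:9][c:5](C2CC2)[cH:4]1`?

Let us start with the bonds that have to be made and broken. Two bonds have to be made: C3-C4 and O9-C5. None has to be broken outright: every pair of atoms joined on the left stays joined on the right. The ring on the right also holds C3-N2, N2-O9 and C4-C5, which are present on the left too, with C3-N2 and C4-C5 there as triple bonds.

Now read the two molecules. In `[O-:9][N+:2]#[C:3]C1CC1`, C3 carries a three-membered ring and a triple bond to N2; N2 bears a positive formal charge and O9, bonded to N2, a negative one. In `[CH:4]#[C:5]C1CC1`, C5 carries the other three-membered ring, and C4, with its hydrogen, stands at the other end of the triple bond. In `[cH:4]1[c:3](C2CC2)[n:2][o:9][c:5]1C1CC1`, both three-membered rings are still in place, and the two new bonds close a five-membered ring. Going round it, the atoms run C3, N2, O9, C5, C4 and back to C3. C3 and C5 of that ring each carry a three-membered ring, and C4 carries the hydrogen.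

The step drawn here, read from left to right, is a 1,3-dipolar cycloaddition of a nitrile oxide to an alkyne.

To follow the step we need two conventions. Unless something else is named, an energy here is an electronic energy at B3LYP-D3(BJ)/def2-SVP in the gas phase and a barrier is counted from the complex of the two partners. Bond orders are Wiberg bond orders in the IAO basis.

Look at C3 and C4, and at O9 and C5, the pairs of atoms that have to bond. The point at 2% of the stretch of the path in which the bonds change has an electronic energy at B3LYP-D3(BJ)/def2-SVP in the gas phase of 14.2 kcal/mol above the complex of the two partners, with 2.47 Å for C3-C4 (bond order 0.08), 2.60 Å for O9-C5 (0.06).

Keep your eye on C3-C4 and O9-C5. Where does the transition state lie? The transition state lies at 21% of the stretch of the path in which the bonds change. And how far have the bond changes come at the transition state? Judged by how far the bond changes have come at the transition state, 18% on average (under 40% early, over 60% late), the transition state is early; the per cent of the stretch says where it lies on the way, which is another measure.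

How high does the transition state stand? The calculation finds a barrier that comes to 18.0 kcal/mol in electronic energy above the complex of the two partners at B3LYP-D3(BJ)/def2-SVP in the gas phase. Beside it stands a barrier that comes to 20.4 kcal/mol in electronic energy above the complex of the two partners at ωB97M-V/def2-TZVP//B3LYP-D3(BJ)/def2-SVP in the gas phase.

The path has a single stage.

Do C3-C4 and O9-C5 change together, or one after the other? Along the path O9-C5 lags behind C3-C4. Bond by bond, C3-C4 reaches half of its change at 40% of the stretch of the path in which the bonds change, and O9-C5 reaches half of its change at 58% of that stretch.

Now return to the atoms C3, C4, O9 and C5. The point at 97% of the stretch of the path in which the bonds change has an electronic energy at B3LYP-D3(BJ)/def2-SVP in the gas phase of 59.1 kcal/mol below the complex of the two partners, with 1.46 Å for C3-C4 (bond order 1.19), 1.47 Å for O9-C5 (1.03).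

The path goes on beyond the point at 97% of that stretch: the energy there is still 15.5 kcal/mol above the minimum at the product end of the path. The calculation gives a reaction energy that comes to -74.6 kcal/mol in electronic energy between the minima at the two ends of the path at B3LYP-D3(BJ)/def2-SVP in the gas phase.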